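`C1CC1/[CH:4]=[CH:6]/[CH:8]=[CH2:9].N#C/[CH:2]=[CH:5]\C#N`

Let us start with the bonds. Two bonds have to form: C9-C2 forms, and C4-C5 forms. Nothing has to break outright. Look at the diene `C1CC1/[CH:4]=[CH:6]/[CH:8]=[CH2:9]`: C9-C8 drops to a single bond, C6-C4 drops to a single bond, and C8-C6 rises to a double bond. In the other molecule, `N#C/[CH:2]=[CH:5]\C#N`, C2-C5 drops to a single bond. Where do the groups sit? C4 carries the cyclopropyl group, C9 is a plain methylene end, and C2 and C5 each carry a cyano group. You can write the whole change as `C1CC1/[CH:4]=[CH:6]/[CH:8]=[CH2:9].N#C/[CH:2]=[CH:5]\C#N>>N#C[C@@H:2]1[CH2:9][CH:8]=[CH:6][C@H:4](C2CC2)[C@@H:5]1C#N`.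

What does the saddle point look like? The reacting atoms C2, C5, C4, C6, C8 and C9 form a ring of six atoms there, and the approach is endo. The saddle point and the minima on both sides were optimised at B3LYP-D3(BJ)/def2-SVP in the gas phase. Every other level you will meet today is a single point on those geometries.

Now the questions. How high is the barrier? And how does the number differ when you take a second level, and then a third one? Before any energy, you need the convention: barriers are counted from the separated molecules; unless something else is named they are given in electronic energy, in the gas phase, at B3LYP-D3(BJ)/def2-SVP.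

Take the shifts before the barriers themselves. For the second level, set against B3LYP-D3(BJ)/def2-SVP, M06-2X/6-31G(d)//B3LYP-D3(BJ)/def2-SVP raises the barrier, counted from the separated molecules, by 1.7 kcal/mol, both in electronic energy in the gas phase. For the third level, set against B3LYP-D3(BJ)/def2-SVP, M06-2X/def2-TZVP//B3LYP-D3(BJ)/def2-SVP raises the barrier, counted from the separated molecules, by 4.7 kcal/mol, both in electronic energy in the gas phase.

What are the barriers, then, in the same order of levels? In the calculation, the barrier in electronic energy above the separated molecules in the gas phase, always with the saddle point and the minima on both sides as optimised at B3LYP-D3(BJ)/def2-SVP, comes to 9.2 kcal/mol at B3LYP-D3(BJ)/def2-SVP, 11.0 kcal/mol at M06-2X/6-31G(d) and 14.0 kcal/mol at M06-2X/def2-TZVP.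

And what does the step give back once the two bonds are made? At the geometry's own level the product `N#C[C@@H]1[C@H](C#N)CC=C[C@@H]1C1CC1` comes with a reaction energy of -43.0 kcal/mol in electronic energy between the separate, relaxed molecules of the two sides at B3LYP-D3(BJ)/def2-SVP in the gas phase. The second level has a reaction energy of -50.9 kcal/mol in electronic energy between the separate, relaxed molecules of the two sides at M06-2X/6-31G(d)//B3LYP-D3(BJ)/def2-SVP in the gas phase. For the third level you write down a reaction energy of -45.4 kcal/mol in electronic energy between the separate, relaxed molecules of the two sides at M06-2X/def2-TZVP//B3LYP-D3(BJ)/def2-SVP in the gas phase.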